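The bonds to be made in `C[N-:9][N+:5]#[C:6]C(F)(F)F.C[C:1](C)=[CH2:2]>>C[N:9]1[N:5]=[C:6](C(F)(F)F)[C:1](C)(C)[CH2:2]1` are C6-C1 and N9-C2. As drawn, from left to right, this step is a 1,3-dipolar cycloaddition of a nitrile imine to an alkene. The nitrile imine `C[N-:9][N+:5]#[C:6]C(F)(F)F` offers a reacting chain of three atoms: N9 carries a methyl group and the formal negative charge, N5 carries the formal positive charge and is joined to N9 by a single bond and to C6 by a triple bond, and C6 bears a trifluoromethyl group. The alkene `[CH2:2]=[C:1](C)C` has its double bond between C1 and C2, where C1 bears two methyl groups and C2 is a methylene end with two hydrogens. The new bond C6-C1 joins the carbon with the trifluoromethyl group to the carbon with the two methyl groups, and the new bond N9-C2 joins the methylated nitrogen to the methylene end. C6-N5 drops to a double bond, and C1-C2 drops to a single bond. The product `C[N:9]1[CH2:2][C:1](C)(C)[C:6](C(F)(F)F)=[N:5]1` is a five-membered ring with its atoms in the sequence N9, N5, C6, C1, C2, and it carries no formal charge. The structures are the gas-phase ones throughout, and a solvent model is laid on them in single-point calculations; as its zero a barrier has the separated molecules; one level serves throughout, B3LYP-D3(BJ)/def2-SVP, and the energies are electronic. For this step the calculation gives a barrier of 3.9 kcal/mol in the gas phase and of 6.0 kcal/mol in a conductor-like polarizable continuum model of acetonitrile, and the shift is +2.1 kcal/mol. In the class as counted, 217 steps, the same change of medium shifts the barrier by +2.2 kcal/mol in the median, and by +1.4 kcal/mol to +3.0 kcal/mol in eight of ten; this step belongs to those counted and lies within that span. As for a further step of this class, the barrier in the conductor-like model of acetonitrile is estimated as the one in the gas phase plus 2.2 kcal/mol; that estimate has a margin of 0.8 kcal/mol, the farthest that the span runs from its median; the margin is on the shift alone, not on how true the continuum model is. Taking this step as the case, 3.9 kcal/mol plus 2.2 kcal/mol is 6.1 kcal/mol; the barrier computed in the conductor-like model of acetonitrile is 6.0 kcal/mol, and that leaves 0.1 kcal/mol, inside the margin; had nothing been added, 2.1 kcal/mol would lie between the two.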